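We begin with the bonds in `C[C:4](C)=[O+:8]/[C:1](O)=[C:6](/[O-:3])[CH3:7]>>C[C:4](C)([O:8][C:1](O)=[C:6]=[O:3])[CH3:7]`. C4-C7 forms. C7-C6 breaks. Let us read the board slowly. C7 is a methyl carbon. In the reactant it is bonded to C6, and C6 also carries O3 and a double bond to C1. C4 carries two other methyl groups and a double bond to O8, and O8 is joined to C1 as well, so the chain from C4 through O8 and C1 to C6 links the carbon that gives up C7 to the carbon that receives it. The drawn reactant holds a positive formal charge on O8 and a negative one on O3. In the drawn product C4 carries three methyl groups and a single bond to O8, so C4-O8 drops to a single bond. O3 carries no charge there and stands doubly bonded to C6, so C6-O3 rises to a double bond. C6 then has two double bonds, one to C1 and one to O3, and no methyl group. C1 keeps its hydroxyl group and O8 in both drawings.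

To follow C7 across, we need a scale for energy and one for bonds. The level is B3LYP-D3(BJ)/def2-SVP in the gas phase and the energies are given in electronic energy, unless something else is named; a barrier is counted from the minimum at the reactant end of the path. Alongside that, by bond order is meant the Wiberg bond order in the IAO basis, by charge the IAO charge.

How far does C7 stand from C4, and from C6, at a point on the stretch in which the bonds change? At 23% of the stretch of the path in which the bonds change the electronic energy at B3LYP-D3(BJ)/def2-SVP in the gas phase is 30.8 kcal/mol above the minimum at the reactant end of the path, with C4-C7 at 2.34 Å (bond order 0.11), C7-C6 at 1.69 Å (0.84).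

Where does the transition state lie? The transition state comes at 54% of the stretch of the path in which the bonds change. Judged by how far the bond changes have come, the transition state is central. Along the path the bonds change in one stage.

How high does it stand? The calculation gives a 44.6 kcal/mol barrier in electronic energy above the minimum at the reactant end of the path at B3LYP-D3(BJ)/def2-SVP in the gas phase, and beside it stands a 37.1 kcal/mol barrier in electronic energy above the minimum at the reactant end of the path at ωB97M-V/def2-TZVP//B3LYP-D3(BJ)/def2-SVP in the gas phase.

And further along the path, what do C4-C7 and C7-C6 show? At 99% of the stretch of the path in which the bonds change the electronic energy at B3LYP-D3(BJ)/def2-SVP in the gas phase is 14.0 kcal/mol above the minimum at the reactant end of the path, with C4-C7 at 1.67 Å (bond order 0.94), C7-C6 at 2.38 Å (0.05). The point at 99% of that stretch is not the path's end: its energy stands 27.5 kcal/mol above the minimum at the product end of the path. The step as a whole carries a -13.5 kcal/mol reaction energy in electronic energy between the minima at the two ends of the path at B3LYP-D3(BJ)/def2-SVP in the gas phase. On the same geometries the more reliable ωB97M-V/def2-TZVP gives this step a reaction energy of -25.3 kcal/mol.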